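A: In `C/[N+:3]([CH2-:8])=[CH:4]/[C:5](C)=O.CC[C:6]#[C:1]C>>CC[C:6]1=[C:1](C)[CH2:8][N:3](C)[C@H:4]1[C:5](C)=O`, what happens along the path, and how high does the energy climb on the way?

B: Let us start with the bonds. Two have to be made, C4-C6 and C8-C1, and the list of bonds to break is empty as drawn. C6-C1 goes from a triple bond to a double bond in the drawing. As drawn, from left to right, this step is a 1,3-dipolar cycloaddition of an azomethine ylide to an alkyne.

Take the left-hand partner atom by atom. N3 carries a formal positive charge and a methyl group. It is double-bonded to C4 and singly bonded to C8, and C8 is a methylene end with a formal negative charge. C4 holds one hydrogen and the carbonyl carbon C5, which has a methyl group and an oxygen. The right-hand partner is an alkyne with C6 and C1 as its triple-bonded carbons: C6 bears an ethyl group, C1 a methyl group.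

Now the right-hand side of the drawing. N3 is neutral there, with three single bonds, to C4, to C8 and to its methyl group. The ring of the product has five members. Read round it, the atoms are N3, C4, C6, C1 and C8. The ethyl group stays on C6, the methyl group on C1 and the carbonyl group on C4.

Two conventions come next. Unless something else is named, an energy here is an electronic energy at B3LYP-D3(BJ)/def2-SVP in the gas phase and a barrier is counted from the complex of the two partners. By bond order is meant the Wiberg bond order in the IAO basis. Each place on the path can be read by its energy and by the two new distances with their bond orders. The path runs in one stage.

Where, along the stretch in which C4-C6 and C8-C1 form, does the transition state lie? 32% of the stretch of the path in which the bonds change lies before the transition state. The two distances to watch there are C4-C6 and C8-C1: the point at 32% of the stretch of the path in which the bonds change has an electronic energy at B3LYP-D3(BJ)/def2-SVP in the gas phase of 13.3 kcal/mol above the complex of the two partners, with 2.55 Å for C4-C6 (bond order 0.19), 2.24 Å for C8-C1 (0.30).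

How far have the bond changes come by then? Judged by how far the bond changes have come at the transition state, 25% on average (under 40% early, over 60% late), the transition state is early; the per cent of the stretch says where it lies on the way, which is another measure.

And how high is the climb? The calculation finds a barrier that comes to 13.3 kcal/mol in electronic energy above the complex of the two partners at B3LYP-D3(BJ)/def2-SVP in the gas phase, and right beside it stands a barrier that comes to 15.2 kcal/mol in electronic energy above the complex of the two partners at ωB97M-V/def2-TZVP//B3LYP-D3(BJ)/def2-SVP in the gas phase.

Stay with C4-C6 and C8-C1 and go on along the path. In the calculation, the point at 99% of the stretch of the path in which the bonds change has an electronic energy at B3LYP-D3(BJ)/def2-SVP in the gas phase of 38.0 kcal/mol below the complex of the two partners, with 1.64 Å for C4-C6 (bond order 0.91), 1.54 Å for C8-C1 (0.98). The path goes on beyond the point at 99% of that stretch: the energy there is still 18.4 kcal/mol above the minimum at the product end of the path. The step as a whole comes out with a reaction energy of -56.4 kcal/mol in electronic energy between the minima at the two ends of the path at B3LYP-D3(BJ)/def2-SVP in the gas phase.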